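Let us start with what the drawing tells us. One molecule is `CC/[CH:6]=[N+:9](/C)[O-:1]`: C6 carries an ethyl group and a hydrogen, N9 carries a methyl group and the formal positive charge, and O1 carries the formal negative charge. The other is `COC(=O)[C:3]#[C:5]C(F)(F)F`: C3 bears the methyl ester group and C5 bears the trifluoromethyl group, with a triple bond drawn between them. The product is `CC[C@@H:6]1[N:9](C)[O:1][C:5](C(F)(F)F)=[C:3]1C(=O)OC`. In it C6 is joined to C3 and O1 is joined to C5, so two new bonds appear, C6-C3 forms and O1-C5 forms. C6-N9 drops to a single bond, and the triple bond C3-C5 is drawn as a double bond in the product. At the saddle point the reacting atoms form a ring of five atoms.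

Now we ask what we mean when we say "the barrier" of this step. How high is it, and from where do we count? What do other levels give on the same geometries? What does a surrounding medium do?

We fix a convention before any number goes on the board: energies are given in electronic energy at ωB97M-V/def2-TZVP//B3LYP-D3(BJ)/def2-SVP in the gas phase, unless something else is named, and a barrier is counted from the separated molecules. With that zero the calculation finds a barrier of 2.0 kcal/mol in electronic energy above the separated molecules at ωB97M-V/def2-TZVP//B3LYP-D3(BJ)/def2-SVP in the gas phase.

The two molecules also form a complex on their way to the saddle point, and that complex is a starting point of its own. Counting from it, we write down a barrier of 9.8 kcal/mol in electronic energy above the complex of the two partners at ωB97M-V/def2-TZVP//B3LYP-D3(BJ)/def2-SVP in the gas phase. Same saddle point, another zero, another number.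

How far apart do the two zeros lie at the level that made the geometries? Here counted from the complex of the two partners the barrier in electronic energy at B3LYP-D3(BJ)/def2-SVP in the gas phase is 11.1 kcal/mol higher than counted from the separated molecules. One caution: in a basis of this size each partner borrows the other's basis functions once the two are close, which lowers the complex and the transition state by a few kcal/mol against the separated molecules (basis-set superposition).

Next, the level of theory, with the zero back at the separated molecules. Side by side, keeping the structures of the saddle point and of the minima on both sides as B3LYP-D3(BJ)/def2-SVP gave them, the barrier in electronic energy above the separated molecules in the gas phase is -2.1 kcal/mol at B3LYP-D3(BJ)/def2-SVP, 0.7 kcal/mol at M06-2X/6-311+G(d,p), 0.6 kcal/mol at PBE0-D3(BJ)/def2-TZVP and 2.0 kcal/mol at ωB97M-V/def2-TZVP. Taking the shifts one at a time, in electronic energy in the gas phase, the change from B3LYP-D3(BJ)/def2-SVP to M06-2X/6-311+G(d,p)//B3LYP-D3(BJ)/def2-SVP raises the barrier, counted from the separated molecules, by 2.8 kcal/mol. Likewise, in electronic energy in the gas phase, the change from B3LYP-D3(BJ)/def2-SVP to PBE0-D3(BJ)/def2-TZVP//B3LYP-D3(BJ)/def2-SVP raises the barrier, counted from the separated molecules, by 2.8 kcal/mol.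

The medium comes at the end. For toluene, going from the gas phase to a conductor-like polarizable continuum model of toluene at B3LYP-D3(BJ)/def2-SVP, in electronic energy, moves the barrier, counted from the separated molecules, by 0.6 kcal/mol, which counts as about the same. For acetonitrile we have two continuum models. With one of them, going from the gas phase to a conductor-like polarizable continuum model of acetonitrile at B3LYP-D3(BJ)/def2-SVP, in electronic energy, raises the barrier, counted from the separated molecules, by 1.1 kcal/mol. With the other, going from the gas phase to the SMD (solvation model based on density) continuum model of acetonitrile at B3LYP-D3(BJ)/def2-SVP, in electronic energy, moves the barrier, counted from the separated molecules, by 0.5 kcal/mol, which counts as about the same.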